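The bonds to be made in `Clc1ccc([N:7]=[N+:9]=[N-:6])cc1.C[C:5]#[CH:3]>>C[c:5]1[n:6][n:9][n:7](-c2ccc(Cl)cc2)[cH:3]1` are N7-C3 and N6-C5, and the drawing marks none for outright breaking. The step drawn here, read from left to right, is a 1,3-dipolar cycloaddition of an azide to an alkyne. On the left stand two molecules. The azide `[N-:6]=[N+:9]=[N:7]c1ccc(Cl)cc1` is a benzene ring carrying chlorine and, para to it, a chain of three nitrogens: N7 is bonded to the ring carbon, N9 in the middle carries the formal positive charge, and N6 at the end carries the formal negative charge. The alkyne `[CH:3]#[C:5]C` is propyne, with the triple bond C3-C5; C3 is the terminal carbon and bears a hydrogen, and C5 bears the methyl group. On the right stands one molecule, `C[c:5]1[cH:3][n:7](-c2ccc(Cl)cc2)[n:9][n:6]1`, a triazole with a five-membered ring of N7, N9, N6, C5 and C3. The new bond N7-C3 joins the nitrogen that bears the chlorophenyl group to the carbon that bears the hydrogen. The new bond N6-C5 joins the terminal nitrogen of the azide to the carbon that bears the methyl group. The product as drawn has neither of the formal charges of the azide. The drawn triple bond C3-C5 and the drawn double bond N9-N6 are ring bonds on the product side. Both levels are run on one set of geometries, from B3LYP-D3(BJ)/def2-SVP; the energies are electronic, in the gas phase; a reaction energy is the difference between the separate, relaxed molecules of the two sides. The reaction energy of this step is -67.3 kcal/mol at M06-2X/def2-TZVP, -70.8 kcal/mol at ωB97M-V/def2-TZVP; that is a shift of -3.5 kcal/mol. Within the class, over 427 counted steps, the median shift is -3.5 kcal/mol, with eight of ten between -4.5 kcal/mol and -3.1 kcal/mol; this step is among those counted and lies inside that span. For a further step in this class, its reaction energy at M06-2X/def2-TZVP less 3.5 kcal/mol stands for the one at ωB97M-V/def2-TZVP, give or take 1.0 kcal/mol, as far as that span reaches from the median; such a margin covers the move from one level to the other and says nothing of the error left at the second. Worked on this step, -67.3 kcal/mol less 3.5 kcal/mol makes -70.8 kcal/mol: the value at ωB97M-V/def2-TZVP, to the tenth.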